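One molecule, `C=[C:7](C)[NH:1]N`, has C7 as its reacting carbon. C7 carries a methyl group, a methylene end joined to it by a double bond, and N1, whose other neighbour is a terminal amino group. The other molecule, `C/[N:8]=[CH:5]\N`, has C5 joined by a double bond to N8. C5 also bears a hydrogen and an amino group, and N8 carries a methyl group. The step as drawn is `C=[C:7](C)[NH:1]N.C/[N:8]=[CH:5]\N>>C=[C:7](C)[N:8](C)[C@H:5](N)[NH:1]N`. Reading across the arrow, the C5-N1 bond forms, the N8-C7 bond forms, the N1-C7 bond breaks, and C5-N8 drops to a single bond. The double bond to the methylene end stands on both sides, and so do the methyl group on N8 and both amino groups. In the drawn product, C5 carries N1, N8, an amino group and a hydrogen, and the unit around C7 has moved from N1 to N8.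

The forecaster reasoned that such a swap had to pass through a four-membered arrangement of the reacting atoms. It reasoned that no lone pair or pi system could avoid the geometric penalty of that arrangement, and it expected a barrier above those of ordinary addition steps. The forecaster judged N1 the most nucleophilic site (probably wrongly: with its lone pair delocalised into the alkene, N1 should rank below N8 or the terminal amino group) and C5 the natural electrophile, so it expected N1 to close on C5 as the first motion. It reasoned that C5 would then be saturated and that N8 would be freed to push on C7. The forecaster thought that C7 had to stay trigonal and could not hold both nitrogens for long. It expected the N8-C7 bond to form while the N1-C7 bond was still largely intact, and it expected N1-C7 to be the last to let go. The forecaster concluded that the transition state would sit late, with the new bonds mostly made and the old one stretching. It expected one transition state but two stages, with capture of C5 followed by transfer of the alkenyl group from N1 to N8.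

For what follows, the level is B3LYP-D3(BJ)/def2-SVP in the gas phase and the energies are given in electronic energy, unless something else is named; a barrier is counted from the complex of the two partners. Bond orders are Wiberg bond orders in the IAO basis. The three bonds to keep in view are C5-N1, N8-C7 and N1-C7, each read by its length and its bond order, with the energy alongside. At 24% of the stretch of the path in which the bonds change the electronic energy at B3LYP-D3(BJ)/def2-SVP in the gas phase is 55.2 kcal/mol above the complex of the two partners, with C5-N1 at 1.75 Å (bond order 0.52), N8-C7 at 2.27 Å (0.12), N1-C7 at 1.49 Å (0.92).

Where on this stretch does the transition state lie? The transition state comes at 43% of the stretch of the path in which the bonds change. The reacting atoms form a ring of four atoms there, and the same three bonds are the ones to read. At 43% of the stretch of the path in which the bonds change the electronic energy at B3LYP-D3(BJ)/def2-SVP in the gas phase is 61.7 kcal/mol above the complex of the two partners, with C5-N1 at 1.58 Å (bond order 0.79), N8-C7 at 1.92 Å (0.45), N1-C7 at 1.56 Å (0.81). As for the position of this saddle point, the blind forecast that the transition state would be late does not hold: judged by how far the bond changes have come, the transition state is central.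

How high is the climb to it? The transition state stands at a barrier in electronic energy above the complex of the two partners at B3LYP-D3(BJ)/def2-SVP in the gas phase that comes to 61.7 kcal/mol. Beside it stands a barrier in electronic energy above the complex of the two partners at ωB97M-V/def2-TZVP//B3LYP-D3(BJ)/def2-SVP in the gas phase that comes to 60.1 kcal/mol. The blind forecast of 41.0 kcal/mol for the barrier in electronic energy above the complex of the two partners at B3LYP-D3(BJ)/def2-SVP in the gas phase was 20.7 kcal/mol too low.

Do the bonds change together or one after the other? Along the path N8-C7 lags behind C5-N1, and along the path N1-C7 lags behind C5-N1. Concerning the two bonds at C7, the blind forecast that N8-C7 would change before N1-C7 along the path has the numbers leaning in its favour: they put N8-C7 ahead, though not by enough on every measure for a firm call. The forecast that the path would run in two stages does not hold: the path runs in one stage.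

The same three bonds are read once more at a point on the other side of the transition state. At 75% of the stretch of the path in which the bonds change the electronic energy at B3LYP-D3(BJ)/def2-SVP in the gas phase is 35.1 kcal/mol above the complex of the two partners, with C5-N1 at 1.50 Å (bond order 0.91), N8-C7 at 1.50 Å (0.94), N1-C7 at 1.98 Å (0.26). At 75% of that stretch the path is not yet at its end: the energy there lies 28.1 kcal/mol above the minimum at the product end of the path. The reaction carries a 7.0 kcal/mol reaction energy in electronic energy between the minima at the two ends of the path at B3LYP-D3(BJ)/def2-SVP in the gas phase.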